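`[C:4]([CH2:5][C@@H]1c2cc(ccc2OC(=C1C(OCC)=O)N)-c1ccccc1)([N:3]1[CH2:1]CNC[CH2:2]1)=[O:6]`

Start with what moves, the C4-N3 bond in this molecule: `[C:4]([CH2:5][C@@H]1c2cc(ccc2OC(=C1C(OCC)=O)N)-c1ccccc1)([N:3]1[CH2:1]CNC[CH2:2]1)=[O:6]`. What happens here is a turn around the carbon-nitrogen bond of a tertiary amide. N3 sits in a piperazine ring, with the ring methylenes C1 and C2 on either side of it, and the far nitrogen of that ring carries a hydrogen. C4 holds the carbonyl oxygen O6 and the methylene C5, and C5 runs on to the stereocentre of a benzopyran. That ring system also carries an amino group, an ethyl ester and, on its benzene ring, a phenyl group. The outset and the finish share this one drawing, and the only event is the turn about C4-N3. OrbMol v2 (a neural network potential) provided the energies and geometries.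

Working from the drawing and the motion alone, the forecaster read the axis as the partial double bond of an ordinary tertiary amide on a piperazine nitrogen. The outset and the finish differed only in which ring methylene sat beside O6, and with the ring almost symmetric the two rotamers were taken to lie close in energy, apart from small packing differences with the bulky bicyclic group. At the top the forecaster pictured the nitrogen lone pair turned out of overlap with the carbonyl, with N3 puckering, C4-N3 stretching and C4-O6 tightening a little. In the gas phase nothing surrounded the molecule to stabilise the more polar amide form, and that pulled the estimate down. A simple dialkyl acetamide served as the reference, and the branched group on C5 was thought to press on the ring methylene next to it at the outset, trimming the barrier a little further. The piperazine ring kept C1 and C2 tied back, which limited that relief, and the distant amino and ester groups were allowed only weak contacts with O6 that hardly changed during rotation. On that reasoning the forecaster committed to a barrier just under the reference value.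

Now the calculation. The potential was fitted to ωB97M-V in def2-TZVPD. C1 and C2 trade places: C1 is on the side of O6 at the outset, C2 at the finish. The dihedral angle O6-C4-N3-C2 passes from about 170° at the outset to 61° at the top and to about 5° at the finish. At the outset the torsion O6-C4-N3-C1 is about 10°, at the top -61°, at the finish about -175°.

Energies next. Barriers start from the first minimum, as gas-phase electronic energy, unless said otherwise. Over the top, the run gives a climb of 17.7 kcal/mol in electronic energy to the saddle point. The path was traced from one initial conformer. For the barrier in electronic energy the guess was 15.5 kcal/mol, 2.2 kcal/mol too low. The thermal correction gives a barrier of 17.0 kcal/mol in free energy at 298 K, Grimme's treatment of low modes. The end lies at 0.5 kcal/mol in electronic energy against the start, which counts as level. In free energy at 298 K, end minus start is 0.4 kcal/mol. Just one of the two paths over the top was followed.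

Geometry last. C4-N3 moves from 1.37 Å through 1.44 Å at the top to 1.36 Å. At the outset the total of the bond angles around N3 is 358°, at the top about 330°, at the finish 360°. C4-O6 stands at 1.20 Å at the top, against 1.22 Å at the outset and 1.22 Å at the finish. C4-C5 goes from 1.52 Å at the outset to 1.51 Å at the top and to 1.52 Å at the finish. At the top C1 and C2 straddle the carbonyl plane and lean toward O6. The forecast of 1.45 Å for the axis at the transition state proved 0.01 Å too long.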